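`C[N:3]([SiH3:9])[C:2](C(F)F)=[O:6]`

Start with what you can read straight off the drawing: N3 carries a methyl group and a silyl group, and its neighbour C2 carries a difluoromethyl group and a double bond to O6. Here is the step: `C[N:3]([SiH3:9])[C:2](C(F)F)=[O:6]>>C/[N:3]=[C:2](\C(F)F)[O:6][SiH3:9]`. On the right, silicon sits on O6 and N3 is doubly bonded to C2. What has to change? Si9-O6 forms and Si9-N3 breaks, N3-C2 rises to a double bond, and C2-O6 drops to a single bond.

As drawn, from left to right, this step is a 1,3-shift of a silyl group from nitrogen to oxygen.

What would you look for at the saddle point? From the structures one would expect silicon to bridge N3 and O6 and become five-coordinate. The forecaster reasoned that silicon would tolerate this bridging well. The forecaster argued that the difluoromethyl group on C2 would loosen the reactant and ease the departure of silicon from N3. And the two ends of the step? The forecaster reasoned that a silicon-oxygen bond would be stronger than a silicon-nitrogen bond and that the product should therefore lie below the reactant.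

So how high is the climb? For all that follows, the level is ωB97M-V/def2-TZVP//B3LYP-D3(BJ)/def2-SVP in the gas phase and the energies are given in electronic energy, unless something else is named; a barrier is counted from the reactant at its lowest located minimum. The calculation gives a barrier of 14.4 kcal/mol in electronic energy above the reactant at its lowest located minimum at ωB97M-V/def2-TZVP//B3LYP-D3(BJ)/def2-SVP in the gas phase. The blind forecast of 27.0 kcal/mol for the barrier in electronic energy above the reactant at its lowest located minimum at ωB97M-V/def2-TZVP//B3LYP-D3(BJ)/def2-SVP in the gas phase came out 12.6 kcal/mol too high.

Now go through the kinds of energy one at a time. With zero-point energy you have a barrier of 13.9 kcal/mol in electronic energy with zero-point energy above the reactant at its lowest located minimum at ωB97M-V/def2-TZVP//B3LYP-D3(BJ)/def2-SVP in the gas phase. Going from electronic energy to electronic energy with zero-point energy at B3LYP-D3(BJ)/def2-SVP in the gas phase moves the barrier, counted from the reactant at its lowest located minimum, by 0.5 kcal/mol, which counts as about the same. Enthalpy gives you a barrier of 13.5 kcal/mol in enthalpy above the reactant at its lowest located minimum at ωB97M-V/def2-TZVP//B3LYP-D3(BJ)/def2-SVP in the gas phase. The next entry is a barrier of 14.4 kcal/mol in free energy (harmonic, 1 atm) above the reactant at its lowest located minimum at ωB97M-V/def2-TZVP//B3LYP-D3(BJ)/def2-SVP in the gas phase. Going from electronic energy to free energy (harmonic, 1 atm) at B3LYP-D3(BJ)/def2-SVP in the gas phase moves the barrier, counted from the reactant at its lowest located minimum, by 0.0 kcal/mol, which counts as about the same.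

What about the soft vibrations? Grimme's treatment gives each vibration an entropy between that of a harmonic oscillator and that of a free rotor, the closer to the rotor the softer the vibration, while zero-point energy and enthalpy stay harmonic. With it you reach a barrier of 14.2 kcal/mol in free energy (low modes after Grimme, 1 atm) above the reactant at its lowest located minimum at ωB97M-V/def2-TZVP//B3LYP-D3(BJ)/def2-SVP in the gas phase. Changing the standard state brings you to a barrier of 14.4 kcal/mol in free energy (harmonic, 1 M) above the reactant at its lowest located minimum at ωB97M-V/def2-TZVP//B3LYP-D3(BJ)/def2-SVP in the gas phase. Its counterpart with Grimme's low modes is a barrier of 14.2 kcal/mol in free energy (low modes after Grimme, 1 M) above the reactant at its lowest located minimum at ωB97M-V/def2-TZVP//B3LYP-D3(BJ)/def2-SVP in the gas phase.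

From where else can you count? The minimum at the reactant end of the path is a starting point of its own, and the calculation gives a barrier of 14.4 kcal/mol in electronic energy above the minimum at the reactant end of the path at ωB97M-V/def2-TZVP//B3LYP-D3(BJ)/def2-SVP in the gas phase.

Where does the step lead? The path ends with a 4.2 kcal/mol reaction energy in electronic energy between the minima at the two ends of the path at ωB97M-V/def2-TZVP//B3LYP-D3(BJ)/def2-SVP in the gas phase. The separate molecules show a 4.2 kcal/mol reaction energy in electronic energy between the separate, relaxed molecules of the two sides at ωB97M-V/def2-TZVP//B3LYP-D3(BJ)/def2-SVP in the gas phase. The same two minima also have a 6.2 kcal/mol reaction energy in electronic energy between the minima at the two ends of the path at B3LYP-D3(BJ)/def2-SVP in the gas phase. The blind forecast of -5.0 kcal/mol for the reaction energy in electronic energy between the separate, relaxed molecules of the two sides at ωB97M-V/def2-TZVP//B3LYP-D3(BJ)/def2-SVP in the gas phase came out 9.2 kcal/mol too low.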